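`[CuH:1]<-1(<-[C:2]2N(c3c(C)cc(C)cc3C)C=CN2c2c(C)cc(cc2C)C)<-[CH:4](Cc2ccc([C@@H]3[C@@H](CN(CC3)C)C(OC)=O)cc2)=[CH2:5]1`

The organic partner is a terminal alkene held on copper through C4 and C5, and the step runs like this: `[CuH:1]<-1(<-[C:2]2N(c3c(C)cc(C)cc3C)C=CN2c2c(C)cc(cc2C)C)<-[CH:4](Cc2ccc([C@@H]3[C@@H](CN(CC3)C)C(OC)=O)cc2)=[CH2:5]1>>[Cu:1](<-[C:2]1N(C=CN1c1c(cc(C)cc1C)C)c1c(C)cc(cc1C)C)[C@H:4]([CH3:5])Cc1ccc(cc1)[C@H]1CCN(C[C@H]1C(=O)OC)C`. At C4 sits a benzyl group, and its aromatic ring carries a saturated nitrogen ring. That ring also bears a methyl ester, and its nitrogen bears a methyl group. An arrow shows a ligand atom that lends electrons to the metal, and arrows from neighbouring carbons stand together for one side-on hold. At the start Cu1 carries a dimesityl imidazolylidene carbene. H1 sits on Cu1 as well, alongside the alkene. What happens here is the shift of a hydride from copper to the end carbon of a bound alkene. As the drawing has it, C5-H1 forms while Cu1-H1 and Cu1-C5 break. OrbMol v2 (a neural network potential) gave both energies and geometries; OrbMol v2 imitates ωB97M-V/def2-TZVPD, and a small network trained at this level on similar steps corrected geometries and energies alike. Can H1 go to C4 instead? The drawing fixed the direction of addition, the calculation did not find it, and the direction that puts Cu1 on C5 is not told here. This is one step of the cycle, from a complex taken as formed. Does another group of the molecule react in place of the alkene? No other reactive group of the molecule was tested. Which spin state does the complex take? All three points were computed with paired spins, as a singlet. How far along is H1 on its way from Cu1 to C5 at the top of the barrier? At the top of the barrier C5-H1 stands at 1.55 Å, while Cu1-H1 is 1.58 Å in the starting form and 1.62 Å at the top of the barrier. Does the copper let go of C5 on the way up, and what becomes of the alkene bond? Cu1-C5 passes from 2.05 Å in the starting form to 2.04 Å at the top of the barrier, and C4-C5 runs from 1.38 Å in the starting form to 1.45 Å at the top of the barrier. Does the carbene stay on the metal? At the top of the barrier Cu1-C2 stands at 1.90 Å. In the final form, Cu1 is bonded to C4 and to the carbene, and C5 has become a methyl group on C4. No bond lengths are given for the end, as too few were checked. What does the step cost? Counting starts at the starting form, in gas-phase electronic energy. The step has a barrier of 17.7 kcal/mol. The barrier belongs to one initial conformer. Counted from the start, the final form is 16.9 kcal/mol lower. The electronic energies hold no zero-point energy, while a hydrogen moves in this step.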